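Which bonds have to be made and which broken between the labelled atoms of `Cl[c:5]1o[cH:1][cH:8][cH:7]1.CNC(=O)[CH:4]=[CH2:3]>>CNC(=O)[C@@H:4]1[C@@:5]2(Cl)O[C@H:1]([CH:8]=[CH:7]2)[CH2:3]1`? The step drawn here, read from left to right, is a Diels-Alder reaction. You have two molecules on the left of the arrow. One is a furan, a five-membered ring holding one oxygen, and it carries chlorine on C5 and hydrogen on C1. The other is an alkene with the double bond C4-C3: C3 is a methylene end, and C4 carries the methylcarbamoyl group. On the right of the arrow stands one molecule. What is new in it? C5-C4 forms, joining the chlorine-bearing carbon to the carbon with the methylcarbamoyl group, and C1-C3 forms, joining the furan's hydrogen-bearing carbon to the methylene end. These two new bonds close a six-membered carbon ring, and the furan's oxygen now bridges C1 and C5 across it. And what is gone? C4-C3 drops to a single bond, and so do C5-C7 and C8-C1, both drawn double in the furan. C7-C8 rises to a double bond. What does the product drawing add at the reacting atoms? It fixes a configuration at each of C1, C4 and C5, all of them stereocentres. Both reaction energies are taken between the separate, relaxed molecules of the two sides, the reactant side's energy being taken off the product side's; a single level serves throughout, B3LYP-D3(BJ)/def2-SVP in the gas phase, for geometries and harmonic frequencies too; throughout this class two molecules become one; free energies are for ideal gases at 298.15 K, each species at 1 atm. The correction of this step is +17.3 kcal/mol: its reaction energy is -15.8 kcal/mol in electronic energy and 1.5 kcal/mol in free energy. By itself the entropy term is +14.7 kcal/mol: of two molecules' translation and rotation only one molecule's is left in the product; zero-point energy and thermal enthalpy make up the other +2.6 kcal/mol of the correction. For the 22,021 computed steps of whatever class in which two molecules become one, the largest with 28 non-hydrogen atoms, the corrections have their median at +18.1 kcal/mol; +16.1 kcal/mol to +19.7 kcal/mol holds four in five; for a step whose class is not counted, that gives: electronic reaction energy plus 18.1 kcal/mol, margin 2.0 kcal/mol. That margin comes from the classes counted, most of them cycloadditions, and does not hold for every class: many steps that join two molecules add only about 15 kcal/mol. Within the class, over 4,078 counted steps, the correction has its median at +18.9 kcal/mol; +17.3 kcal/mol to +19.7 kcal/mol holds four of five; this step's own correction lies at the lower end of that range. For a further step of the class: add 18.9 kcal/mol to its electronic reaction energy to obtain the one in free energy; margin 1.6 kcal/mol (how far that range reaches from its median); the two margins come from how far the corrections scatter; the error of the level itself is in neither. For this step the coarser estimate is 2.3 kcal/mol, the computed value 1.5 kcal/mol: 0.8 kcal/mol away, inside the coarser rule's margin of 2.0 kcal/mol. Worked with the class's median, -15.8 kcal/mol plus 18.9 kcal/mol comes to 3.1 kcal/mol, 1.6 kcal/mol from the computed 1.5 kcal/mol, inside the class's margin of 1.6 kcal/mol; the nearer estimate is the coarser one. On the same geometries ωB97M-V/def2-TZVP gives this step an electronic reaction energy of -19.3 kcal/mol. In free energy that makes -2.0 kcal/mol, so the sign there depends on the level.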